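`C/[N:2]=[C:3](\N)[C:4](=O)[C@@H:1](C)O`

Which bonds change in this step, and what barrier does it have in two kinds of calculation?

As drawn, a methyl group sits on N2 and an amino group on C3, with a carbonyl carbon, C4, beside C3: `C/[N:2]=[C:3](\N)[C:4](=O)[C@@H:1](C)O>>C[N:2]1[C:4](=O)[C@@:3]1(N)[C@@H:1](C)O`. The steps of its class are taken from two public data sets and computed anew: those in which the same pattern of bonds between the same elements forms, breaks and changes in order.

Take the reactant atom by atom. N2 carries its methyl group and is double-bonded to C3, and C3 also carries the amino group, which makes this end of the molecule an amidine. C3 is joined to C4, whose oxygen is doubly bonded. C4 is a ketone carbon in the reactant, with C3 on one side and C1 on the other. C1 is a stereocentre that bears a methyl group, a hydroxyl group and a hydrogen. Neither molecule in the reaction has a formal charge, and the two are isomers.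

Two bonds form and one breaks. C1-C4 breaks. C1-C3 forms, which places the carbon with the hydroxyl group on the amidine carbon. C4-N2 forms, and at C4, N2 takes the place of C1. C3-N2 drops to a single bond. C3 and C4 stay bonded to each other. The bonds to the amino group, the hydroxyl group, both methyl groups and the carbonyl oxygen are untouched, and every hydrogen stays on its atom.

The product, `C[C@@H:1](O)[C@:3]1(N)[C:4](=O)[N:2]1C`, holds a new three-membered ring of N2, C3 and C4: an aziridinone, a three-membered lactam. C4 is now an amide carbonyl carbon, N2 is the ring nitrogen with its methyl group, and C3 is a new stereocentre that bears the amino group and C1.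

On geometries from B3LYP-D3(BJ)/def2-SVP throughout: electronic energies in the gas phase, with barriers from the minimum at the reactant end of the path.

This step's barrier is 90.6 kcal/mol at B3LYP/def2-SVP and 89.1 kcal/mol at B3LYP-D3(BJ)/def2-SVP: it moves by -1.5 kcal/mol.

Eight of ten of the 93 steps of its class computed alike show a move between -1.7 kcal/mol and 0.0 kcal/mol, with a median of -0.6 kcal/mol: this step lies inside that span.

In eight of ten or more of these steps the class's median, added to the barrier at B3LYP/def2-SVP, gave the barrier at B3LYP-D3(BJ)/def2-SVP to within 1.1 kcal/mol: on a next step of the class computed alike allow for that much.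

On this step itself 90.6 kcal/mol with the median added gives 90.0 kcal/mol, 0.9 kcal/mol from the 89.1 kcal/mol at B3LYP-D3(BJ)/def2-SVP: within that allowance; without the median added the miss is 1.5 kcal/mol; this step is itself among the 93 steps counted.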